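Start with the groups on the reacting atoms, and read them off the drawing: `Fc1c(F)c(F)c(-[c:9]2[n:5][n:2][n:1](-c3ccccc3)[n:7]2)c(F)c1F>>Fc1c(F)c(F)c([C:9]#[N+:7][N-:1]c2ccccc2)c(F)c1F.[N:5]#[N:2]`. As drawn, from left to right, this step is a loss of dinitrogen from a 2-substituted tetrazole to a nitrile imine. What sits on C9? You find a phenyl ring that bears five fluorine atoms, one on each of its open positions. And on N1? You find an unsubstituted phenyl ring. The tetrazole of the reactant is a five-membered ring of one carbon and four nitrogen atoms, in the order C9, N5, N2, N1, N7. N2, N5 and N7 carry no substituent, and the reactant is drawn with no formal charge. How are C9 and N1 connected? By two routes: through N7 alone on one side, through N5 and N2 on the other. Which bonds must break? C9-N5 breaks and N1-N2 breaks. What do those two cuts set free? You get the pair N5 and N2 as dinitrogen, with N2-N5 drawn as a triple bond. What remains? You are left with an open chain of three atoms, C9, N7 and N1, with the fluorinated ring at one end and the phenyl ring at the other. C9-N7 is drawn as a triple bond in that chain. N7 carries a formal positive charge there, and N1 a formal negative one. No structure was relaxed in a solvent model: each such model acts on the gas-phase geometries as they are; all barriers rest on electronic energies from B3LYP-D3(BJ)/def2-SVP; a barrier is counted from the reactant at its lowest located minimum. The barrier of this step is 37.5 kcal/mol in the gas phase, 38.8 kcal/mol in a conductor-like polarizable continuum model of toluene; that makes a shift of +1.3 kcal/mol. Taking the 274 counted steps of the class together, this change of medium moves the barrier by +1.7 kcal/mol in the median; +0.6 kcal/mol to +2.0 kcal/mol covers eight of ten steps; this step is one of the counted; it lies within that span. For a further step that belongs to this class, add 1.7 kcal/mol to the value in the gas phase, and the result estimates that step's barrier in the conductor-like model of toluene, the margin being 1.1 kcal/mol, the farthest that the span runs from its median; what the margin covers is the shift's spread among the counted steps, not a model's error; with 1.1 kcal/mol of margin on 1.7 kcal/mol, eight cases of ten share the sign of the shift, while its size runs from +0.6 kcal/mol to +2.0 kcal/mol. Taking this step as the case, 37.5 kcal/mol plus 1.7 kcal/mol is 39.2 kcal/mol; computed in the conductor-like model of toluene, the barrier is 38.8 kcal/mol; the two lie 0.4 kcal/mol apart, inside the margin; with nothing added the gap would be 1.3 kcal/mol.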